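Here is the step as drawn: `C[S@:1](=O)c1ccoc1.C[C:7](=[O:8])[O:4][OH:2]>>C[S@:1](=O)(c1ccoc1)=[O:2].C[C:7]([OH:8])=[O:4]`.

Two bonds have to be made: S1-O2 and H2-O8. Two have to be broken: O2-H2 and O2-O4. I read the left side. S1 carries a methyl group, one oxygen and a carbon of a five-membered ring. That ring holds an oxygen of its own and is drawn alike on both sides. In the other molecule, C7 carries a methyl group, the doubly bound O8 and the singly bound O4. O4 is joined to O2, and O2 holds H2. Now the right side. O2 stands on S1 as a second doubly bound oxygen. The former H2 stands on O8. C7-O8 drops to a single bond. O4-C7 rises to a double bond. The step drawn here, read from left to right, is an oxidation of a sulfoxide to a sulfone by a peracid.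

Now the energies. I work from one set of geometries: the saddle point and the minima on both sides, optimised at B3LYP-D3(BJ)/def2-SVP. Every other level is a single point on those geometries. Unless something else is named, an energy here is an electronic energy at B3LYP-D3(BJ)/def2-SVP in the gas phase, and a barrier is counted from the separated molecules.

Two other levels stand beside the geometry's own, and I take them by their names. What does each of them do to the barrier? How high is the barrier at each of the three? And what happens to the reaction energy?

I begin with the basis set. Set against B3LYP-D3(BJ)/def2-SVP, B3LYP-D3(BJ)/def2-TZVP//B3LYP-D3(BJ)/def2-SVP raises the barrier, counted from the separated molecules, by 1.2 kcal/mol, both in electronic energy in the gas phase. Now the second level. Set against B3LYP-D3(BJ)/def2-SVP, ωB97X-D/def2-TZVP//B3LYP-D3(BJ)/def2-SVP raises the barrier, counted from the separated molecules, by 12.1 kcal/mol, both in electronic energy in the gas phase.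

I have the shifts. I now want the heights themselves, in the same order. On the geometries optimised at B3LYP-D3(BJ)/def2-SVP, the saddle point's and those of the minima on both sides, the barrier in electronic energy above the separated molecules in the gas phase comes to 4.7 kcal/mol at B3LYP-D3(BJ)/def2-SVP, 5.9 kcal/mol at B3LYP-D3(BJ)/def2-TZVP and 16.8 kcal/mol at ωB97X-D/def2-TZVP.

Now the two sides of the step, taken as separate molecules. I start with a reaction energy in electronic energy between the separate, relaxed molecules of the two sides at B3LYP-D3(BJ)/def2-SVP in the gas phase that comes to -53.4 kcal/mol. Next I write down a reaction energy in electronic energy between the separate, relaxed molecules of the two sides at B3LYP-D3(BJ)/def2-TZVP//B3LYP-D3(BJ)/def2-SVP in the gas phase that comes to -69.4 kcal/mol. The third entry is a reaction energy in electronic energy between the separate, relaxed molecules of the two sides at ωB97X-D/def2-TZVP//B3LYP-D3(BJ)/def2-SVP in the gas phase that comes to -72.6 kcal/mol.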